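`C[C:4]1(O)O[CH:3]=[CH:2][C:1]1=O`

Four atoms carry every change in this step: C1, C2, C3 and C4, and at the saddle point these reacting atoms form a ring of four. What has to be known before any energy is quoted? To begin with, what the structures themselves say. The reactant `C[C:4]1(O)O[CH:3]=[CH:2][C:1]1=O` is a five-membered ring. In it the carbonyl carbon C1 is bonded to C4, the carbon that bears the methyl group and the hydroxyl group, and C4 is linked through the ring oxygen to C3. The product `C[C:4]1(O)O[CH:3]1[CH:2]=[C:1]=O` is an epoxide with a ketene side chain. To get there, C4-C1 breaks and C4-C3 forms, so C4 moves from one end of the three-carbon unit to the other. Alongside this, C3-C2 drops to a single bond and C1-C2 rises to a double bond, which leaves C1 doubly bonded on both sides.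

How high is the saddle point of such a shift, and how far does the answer depend on the level at which the energy is taken? A number means nothing until its convention is fixed. Here barriers are counted from the minimum at the reactant end of the path; unless something else is named they are given in electronic energy, in the gas phase, at B3LYP-D3(BJ)/def2-SVP. The saddle point and the minima on both sides were optimised at that level, and each of the other levels is a single point on those structures.

What does leaving out the dispersion term do? In the calculation, going from B3LYP-D3(BJ)/def2-SVP to B3LYP/def2-SVP//B3LYP-D3(BJ)/def2-SVP, in electronic energy in the gas phase, moves the barrier, counted from the minimum at the reactant end of the path, by 0.3 kcal/mol, which counts as about the same. What of another level with another basis set? There, going from B3LYP-D3(BJ)/def2-SVP to M06-2X/def2-TZVP//B3LYP-D3(BJ)/def2-SVP, in electronic energy in the gas phase, moves the barrier, counted from the minimum at the reactant end of the path, by 0.6 kcal/mol, which counts as about the same. And the remaining one? Likewise, going from B3LYP-D3(BJ)/def2-SVP to ωB97M-V/def2-TZVP//B3LYP-D3(BJ)/def2-SVP, in electronic energy in the gas phase, moves the barrier, counted from the minimum at the reactant end of the path, by 0.5 kcal/mol, which counts as about the same.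

With the shifts told, which barriers stand behind them? Computed for this one saddle point, the barrier in electronic energy above the minimum at the reactant end of the path in the gas phase, always with the saddle point and the minima on both sides as optimised at B3LYP-D3(BJ)/def2-SVP, comes to 83.8 kcal/mol at B3LYP-D3(BJ)/def2-SVP, 83.5 kcal/mol at B3LYP/def2-SVP, 83.2 kcal/mol at M06-2X/def2-TZVP and 84.3 kcal/mol at ωB97M-V/def2-TZVP.

What does the step cost from one minimum to the other? At the geometry's own level the calculation finds a reaction energy of 32.3 kcal/mol in electronic energy between the minima at the two ends of the path at B3LYP-D3(BJ)/def2-SVP in the gas phase. Next comes a reaction energy of 31.4 kcal/mol in electronic energy between the minima at the two ends of the path at B3LYP/def2-SVP//B3LYP-D3(BJ)/def2-SVP in the gas phase. The third value is a reaction energy of 27.7 kcal/mol in electronic energy between the minima at the two ends of the path at M06-2X/def2-TZVP//B3LYP-D3(BJ)/def2-SVP in the gas phase. The list closes with a reaction energy of 29.8 kcal/mol in electronic energy between the minima at the two ends of the path at ωB97M-V/def2-TZVP//B3LYP-D3(BJ)/def2-SVP in the gas phase.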